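The question: what barrier and what reaction energy does the step `CO[C:4]1=[N:9][C@H:1](c2ccc([N+](=O)[O-])cc2)[CH2:6]1>>CO[C:4](/[N:9]=[CH:1]/c1ccc([N+](=O)[O-])cc1)=[CH2:6]` have at each level applied to its optimised structures, and how far does each barrier lie from the value at the geometry's own level?

C6-C1 has to break. C4-N9 drops to a single bond, while C6-C4 and N9-C1 each rise to a double bond. No pair of atoms that starts apart ends up joined. The reactant holds a four-membered ring of C1, N9, C4 and C6, and the product is an open chain in which C1 carries the nitrophenyl group and C4 the methoxy group. The step drawn here, read from left to right, is a four-electron ring opening of a 1-azetine.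

The saddle point and the minima on both sides were optimised at B3LYP-D3(BJ)/def2-SVP, and every other level here is a single point on those geometries. Two things are open. How high is the barrier at each level, and what sign does the reaction energy take? How large is each shift against the geometry's own level, and in which direction?

For the numbers that follow, unless something else is named, an energy here is an electronic energy at B3LYP-D3(BJ)/def2-SVP in the gas phase, and a barrier is counted from the reactant at its lowest located minimum. The calculation gives the ring opening a 29.5 kcal/mol barrier in electronic energy above the reactant at its lowest located minimum at B3LYP-D3(BJ)/def2-SVP in the gas phase. The same step comes with a reaction energy in electronic energy between the separate, relaxed molecules of the two sides at B3LYP-D3(BJ)/def2-SVP in the gas phase that comes to -5.1 kcal/mol.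

The single points open with a 30.1 kcal/mol barrier in electronic energy above the reactant at its lowest located minimum at B3LYP/6-31G(d)//B3LYP-D3(BJ)/def2-SVP in the gas phase. Beside it stands a reaction energy in electronic energy between the separate, relaxed molecules of the two sides at B3LYP/6-31G(d)//B3LYP-D3(BJ)/def2-SVP in the gas phase that comes to -4.0 kcal/mol. In electronic energy in the gas phase, the change from B3LYP-D3(BJ)/def2-SVP to B3LYP/6-31G(d)//B3LYP-D3(BJ)/def2-SVP moves the barrier, counted from the reactant at its lowest located minimum, by 0.6 kcal/mol, which counts as about the same.

What does the next level on that basis set give? The ring opening now has a 35.5 kcal/mol barrier in electronic energy above the reactant at its lowest located minimum at M06-2X/6-31G(d)//B3LYP-D3(BJ)/def2-SVP in the gas phase. The step carries a reaction energy in electronic energy between the separate, relaxed molecules of the two sides at M06-2X/6-31G(d)//B3LYP-D3(BJ)/def2-SVP in the gas phase that comes to 0.8 kcal/mol. In electronic energy in the gas phase, the change from B3LYP-D3(BJ)/def2-SVP to M06-2X/6-31G(d)//B3LYP-D3(BJ)/def2-SVP raises the barrier, counted from the reactant at its lowest located minimum, by 6.0 kcal/mol.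

Two levels with other basis sets remain. What do they give for the same saddle point? The triple-zeta single point yields a 32.6 kcal/mol barrier in electronic energy above the reactant at its lowest located minimum at PBE0-D3(BJ)/def2-TZVP//B3LYP-D3(BJ)/def2-SVP in the gas phase. With it goes a reaction energy in electronic energy between the separate, relaxed molecules of the two sides at PBE0-D3(BJ)/def2-TZVP//B3LYP-D3(BJ)/def2-SVP in the gas phase that comes to 1.0 kcal/mol. In electronic energy in the gas phase, the change from B3LYP-D3(BJ)/def2-SVP to PBE0-D3(BJ)/def2-TZVP//B3LYP-D3(BJ)/def2-SVP raises the barrier, counted from the reactant at its lowest located minimum, by 3.0 kcal/mol.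

The remaining single point assigns the step a 36.0 kcal/mol barrier in electronic energy above the reactant at its lowest located minimum at ωB97X-D/6-311+G(d,p)//B3LYP-D3(BJ)/def2-SVP in the gas phase. Its companion figure is a reaction energy in electronic energy between the separate, relaxed molecules of the two sides at ωB97X-D/6-311+G(d,p)//B3LYP-D3(BJ)/def2-SVP in the gas phase that comes to 3.0 kcal/mol. In electronic energy in the gas phase, the change from B3LYP-D3(BJ)/def2-SVP to ωB97X-D/6-311+G(d,p)//B3LYP-D3(BJ)/def2-SVP raises the barrier, counted from the reactant at its lowest located minimum, by 6.5 kcal/mol.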